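How high is the barrier to turning this amide? We go to the drawing first.

`c1cc(ccc1-n1[nH][cH:6][c:1]([NH:3][C:7]([CH3:2])=[O:4])c1=O)C(NCc1cccc(c1)-c1ccccc1)=O`

We read C7-N3 as the moving part: C7 carries O4 and the methyl C2, and N3 carries H3 and C1 of the pyrazolone ring. No bond forms or breaks: this is a rotation about the bond from carbon to nitrogen in an N-aryl amide. C1 and H3 trade places: C1 is on the side of O4 in the starting form, H3 in the final form. Energies and coordinates are those of the neural network potential OrbMol v2.

The forecaster began with the starting form and pictured the amide lying nearly coplanar with the pyrazolone ring, with H3 leaning toward the adjacent ring carbonyl and O4 sitting near the hydrogen on C6, which made that form unusually comfortable. After the turn, the forecaster reasoned, the contact between O4 and C6 was lost and the ring met the methyl C2, forcing the ring to twist somewhat and give up some conjugation, though H3 might keep part of its contact. That placed the final form above the start, by slightly more than for a plain anilide. For the barrier, the forecaster looked to the broken donation of the nitrogen lone pair into C7 and O4. An aryl group on nitrogen already competed for that pair and cut the barrier relative to an alkyl amide, yet this electron-rich ring competed weakly and the start enjoyed extra stabilisation, which pushed the estimate back up. At the transition state, the forecaster pictured N3 going pyramidal and C7-N3 losing its double-bond character and stretching.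

Now we turn to the calculation. Gas-phase electronic energy is meant, measured from the first minimum, save where noted. We locate a saddle point 19.9 kcal/mol above the start in electronic energy. The barrier belongs to a single initial conformer. The forecast of 17.0 kcal/mol for the barrier in electronic energy ended up 2.9 kcal/mol too low. We also compute a free energy barrier of 19.8 kcal/mol at 298 K (Grimme's treatment of low modes). The potential approximates ωB97M-V in def2-TZVPD. Counted from the start, the final form is 6.8 kcal/mol higher in electronic energy, and the free energy of the step at 298 K comes to 6.5 kcal/mol. The guess for the end minus the start in electronic energy, 4.5 kcal/mol, ended up 2.3 kcal/mol too low. The final form faces a return barrier of 13.1 kcal/mol in electronic energy.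

We follow the geometry along the path. C7-N3 moves from 1.37 Å through 1.47 Å at the top of the barrier to 1.38 Å. The forecast of 1.44 Å for the axis at the transition state proved 0.03 Å too short. The torsion O4-C7-N3-H3 moves from about 180° through 58° at the top of the barrier to about -5°. At the top of the barrier the torsion angle O4-C7-N3-C1 comes to -66°; it is about 0° in the starting form and about -175° in the final form. At the top of the barrier both groups on N3 lean toward O4, one on each face of the carbonyl plane. The sum of the three bond angles at N3 moves from 360° through about 335° at the top of the barrier to 359°. Only one of the two paths over the top was followed. A turn about N3-C1 comes with the motion. The tilt about N3-C1, counted from flat, goes from about 5° in the starting form to about 40° at the top of the barrier and to about 55° in the final form. At the top of the barrier C7-O4 measures 1.20 Å; it is 1.22 Å in the starting form and 1.21 Å in the final form. C7-C2 stands at 1.49 Å at the top of the barrier, against 1.51 Å in the starting form and 1.50 Å in the final form.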